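The two reactions are these: `C[N+:7](=[CH2:8])[C-:3](C#N)[C:2](C1OCCO1)=[O:1]>>C[N:7]1[CH2:8][O:1][C:2](C2OCCO2)=[C:3]1C#N` and `C[N+:7](=[CH2:8])[C-:3](C#N)[CH:2]=[O:1]>>C[N:7]1[CH2:8][O:1][CH:2]=[C:3]1C#N`.

One class holds both reactions shown: taken from left to right as drawn, either one is a ring closure of an acyl azomethine ylide to a 4-oxazoline.

A single group on C2 is the one change between the two structures: the 1,3-dioxolan-2-yl member bears a 1,3-dioxolan-2-yl ring there, attached through the ring carbon that stands between its two oxygens, and the hydrogen member bears a hydrogen. On the left-hand side of each reaction stands an open chain with two opposite formal charges. N7 is positive and carries a double bond to the methylene carbon C8. C3, bonded to N7, is negative and holds a cyano group. C3 is also bonded to C2, the carbonyl carbon, which is double-bonded to O1. On the right-hand side stands a neutral five-membered ring made up of N7, C8, O1, C2 and C3. The bond that the right-hand side has and the left-hand side lacks is C8-O1, which closes the ring. No pair of bonded atoms comes apart: N7-C8 drops to a single bond, C2-O1 drops to a single bond, and C3-C2 rises to a double bond. The changed group sits on C2 on both sides, so it stands on an atom whose bonds change. On the left-hand side that atom is a carbonyl carbon, on the right-hand side a carbon of the ring double bond, and on each side C2 is bonded to O1, one end of the new bond.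

Only the level changes; the reaction energies stay electronic and in the gas phase; a reaction energy is, for both members, the difference between the reactant and the product, each at its lowest located minimum, left-hand side subtracted from right-hand side; which member has the lower, that is the more negative, reaction energy is said only for differences above 1.0 kcal/mol; at neither level is a structure relaxed again: reactants and products stand as optimised at B3LYP-D3(BJ)/def2-SVP.

The reaction energies at B3LYP/def2-SVP are -2.3 kcal/mol (the 1,3-dioxolan-2-yl member) and -0.8 kcal/mol (the hydrogen member); the difference comes to 1.5 kcal/mol, and the lower value belongs to the 1,3-dioxolan-2-yl member.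

Taken at B3LYP-D3(BJ)/def2-SVP, the reaction energy is -1.8 kcal/mol in the 1,3-dioxolan-2-yl member's case and -0.3 kcal/mol in the hydrogen member's; the two differ by 1.5 kcal/mol, with the 1,3-dioxolan-2-yl member the lower.

The difference, the hydrogen member's reaction energy less the 1,3-dioxolan-2-yl member's, is itself a reaction energy: that of a formal exchange, the hydrogen member's reaction run forwards and the 1,3-dioxolan-2-yl member's run backwards.

Between B3LYP/def2-SVP and B3LYP-D3(BJ)/def2-SVP the shifts in reaction energy are +0.5 kcal/mol for the 1,3-dioxolan-2-yl member, +0.5 kcal/mol for the hydrogen member; the difference is +1.5 kcal/mol both times: unchanged to the tenth.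

In this class, where 30 pairs of 33 reactions are counted, this change of level shifts a reaction energy by 0.5 kcal/mol and the difference within a pair by 0.5 kcal/mol, median sizes; in eight pairs out of ten the difference changes by at most 0.8 kcal/mol; 22 pairs can be ranked at B3LYP/def2-SVP, and at B3LYP-D3(BJ)/def2-SVP the ranking is unchanged in 22, reversed in none and lost, as too close, in none; this pair was itself counted for the class.

For one more pair from the class, the difference at B3LYP/def2-SVP is kept as the estimate at B3LYP-D3(BJ)/def2-SVP, with 0.8 kcal/mol either way covering eight cases out of ten; in 22 of the 22 ranked pairs the lower member stays the same; single reaction energies are shifted no more than differences in this class: 0.5 kcal/mol against 0.5 kcal/mol in the median; the 0.8 kcal/mol reflects how the differences scatter, not how accurate either level is.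

In this pair the difference is the same to the tenth at both settings, within the rule's 0.8 kcal/mol; at B3LYP/def2-SVP as at B3LYP-D3(BJ)/def2-SVP, the lower reaction energy belongs to the 1,3-dioxolan-2-yl member.

How often such an estimate holds was counted on some computed cases of the class; for further cases it may hold less often.

On the same geometries the more reliable ωB97M-V/def2-TZVP gives reaction energies of -8.5 kcal/mol for the 1,3-dioxolan-2-yl member and -7.3 kcal/mol for the hydrogen member.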